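The question: for `CC(C)C[C:8](=[CH2:5])[CH2:6][N+:4](C)(C)[O-:9]>>CC(C)C[C:8]([CH2:5][O:9][N:4](C)C)=[CH2:6]`, how high is the barrier, how long are the two changing bonds at the transition state, and where on the path does that transition state lie?

The forecaster could see the structures, the bonds that change, the level, the medium and what was asked; it could see no number of the calculation. As drawn, from left to right, this step is a [2,3]-Meisenheimer rearrangement of an allylic amine oxide.

The drawn reactant can be read directly. N4 bears two methyl groups, the oxygen O9 and the allylic carbon C6, with a formal positive charge on N4 and a formal negative charge on O9. C6 is joined to C8, which carries the isobutyl group and is double-bonded to the methylene end C5. In the drawn product, C5-O9 forms and C6-N4 breaks. C5-C8 drops to a single bond, and C8-C6 rises to a double bond.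

The forecaster reasoned that the formally charged nitrogen-oxygen pair was weak and polarized. It reasoned that the product would replace this pair with a neutral carbon-oxygen single bond and a nitrogen-oxygen single bond that was no longer dipolar. The forecaster inferred a strongly exothermic step. The forecaster reasoned that such a driving force would place the transition state early. It expected the breaking bond to be only moderately stretched and the forming bond to be still long.

For the barrier, the forecaster thought the isobutyl group would neither help nor hinder the cyclic array appreciably. It expected a barrier near that of an unsubstituted allyl system. The forecaster reasoned that the two methyl groups would make the nitrogen a reasonably good leaving partner and the oxide oxygen a strong internal nucleophile. Those features should keep the barrier in check. The forecaster concluded with a single figure for the barrier. The forecaster guessed one length for each of the two changing bonds at the transition state.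

Turning to the calculation, what follows is electronic energy at ωB97M-V/def2-TZVP on geometries from B3LYP-D3(BJ)/def2-SVP in the gas phase, with each barrier counted from the reactant at its lowest located minimum, wherever nothing else is named. The step requires a barrier of 25.4 kcal/mol above the reactant at its lowest located minimum, in electronic energy at ωB97M-V/def2-TZVP//B3LYP-D3(BJ)/def2-SVP in the gas phase. The blind forecast of 22.0 kcal/mol for the barrier in electronic energy above the reactant at its lowest located minimum at ωB97M-V/def2-TZVP//B3LYP-D3(BJ)/def2-SVP in the gas phase proved 3.4 kcal/mol too low.

Past the saddle point comes a -11.1 kcal/mol reaction energy between the reactant and the product, each at its lowest located minimum, in electronic energy at ωB97M-V/def2-TZVP//B3LYP-D3(BJ)/def2-SVP in the gas phase. The saddle point itself has a single imaginary frequency of 184i cm-1, and the path has a single stage.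

For the bond to nitrogen, the path runs from C6-N4 at 1.54 Å at the reactant end of the path to C6-N4 at 2.16 Å at the transition state. The forecast of 2.15 Å for C6-N4 proved 0.01 Å too short, which counts as a hit.

The optimised structure has C5-O9 at 2.21 Å, on the way to C5-O9 at 1.42 Å at the product end of the path. The blind forecast of 2.05 Å for C5-O9 at the transition state proved 0.16 Å too short.

The charges are IAO charges and the bond orders are of Wiberg's kind, in the IAO basis, at B3LYP-D3(BJ)/def2-SVP. On that footing, the saddle point has C5-O9 with a bond order of 0.30 at the transition state and C6-N4 with a bond order of 0.35. Within the allyl frame, the same structure has C8-C6 with a bond order of 1.39 and C5-C8 with a bond order of 1.52.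

The charges can be read atom by atom. The oxygen runs from a charge of -0.71 e on O9 at the reactant end of the path to a charge of -0.47 e on O9 at the transition state. The nitrogen runs from a charge of 0.29 e on N4 at the reactant end of the path to a charge of 0.17 e on N4 at the transition state. At the methylene end the values are a charge of -0.28 e on C5 at the reactant end of the path and a charge of -0.20 e on C5 at the transition state. At the allylic carbon they are a charge of -0.16 e on C6 at the reactant end of the path and a charge of -0.26 e on C6 at the transition state.

In the motion across the saddle point, C5-O9 makes up 61% of the stretching of the two forming and breaking bonds in the imaginary mode, and C6-N4 makes up 39% of the stretching of the two forming and breaking bonds in the imaginary mode. As for the sequence, along the path C5-O9 lags behind C6-N4.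

Now the position of the saddle point. C5-O9 stands at 29% of its change in bond order at the transition state, while C6-N4 stands at 60% of its change in bond order. The two forming and breaking bonds have made 45% of their change in bond order on average. The blind forecast that the transition state would be early does not hold: the saddle point is central.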